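Two bonds have to be made in `CS(=O)(=O)[N:6]=[N+:7]=[N-:3].C/[CH:1]=[CH:4]/CC#N>>CS(=O)(=O)[N:6]1[N:7]=[N:3][C@H:4](CC#N)[C@H:1]1C`: N6-C1 and N3-C4. The carbon-carbon double bond C1-C4 drops to a single bond, and N6-N7 drops to a single bond as well. The step drawn here, read from left to right, is a 1,3-dipolar cycloaddition of an azide to an alkene. The product `C[C@@H:1]1[C@@H:4](CC#N)[N:3]=[N:7][N:6]1S(C)(=O)=O` carries a five-membered ring of N6, N7, N3, C4 and C1, with the sulfonyl group on N6, the methyl group on C1 and the cyanomethyl group on C4. How high is the barrier of this step? Does its saddle point carry one number or several, once the kind of energy, the level and the medium are each named?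

Throughout, energies are given in electronic energy at ωB97M-V/def2-TZVP//B3LYP-D3(BJ)/def2-SVP in the gas phase and a barrier is counted from the separated molecules, unless something else is named. For the bare electronic energy, the calculation places the saddle point at a barrier that comes to 17.4 kcal/mol above the separated molecules, in electronic energy at ωB97M-V/def2-TZVP//B3LYP-D3(BJ)/def2-SVP in the gas phase. With zero-point energy included, the step shows a barrier that comes to 18.6 kcal/mol above the separated molecules, in electronic energy with zero-point energy at ωB97M-V/def2-TZVP//B3LYP-D3(BJ)/def2-SVP in the gas phase. The enthalpy of activation is the heat content of the transition state minus that of the reactants, at constant pressure. Its computed value appears as a barrier that comes to 17.9 kcal/mol above the separated molecules, in enthalpy at ωB97M-V/def2-TZVP//B3LYP-D3(BJ)/def2-SVP in the gas phase. Free energy comes next, with a barrier that comes to 32.2 kcal/mol above the separated molecules, in free energy (harmonic, 1 atm) at ωB97M-V/def2-TZVP//B3LYP-D3(BJ)/def2-SVP in the gas phase. The treatment of the low modes then gives a barrier that comes to 32.7 kcal/mol above the separated molecules, in free energy (low modes after Grimme, 1 atm) at ωB97M-V/def2-TZVP//B3LYP-D3(BJ)/def2-SVP in the gas phase. The standard state is the remaining choice, and the harmonic treatment on it stands at a barrier that comes to 30.3 kcal/mol above the separated molecules, in free energy (harmonic, 1 M) at ωB97M-V/def2-TZVP//B3LYP-D3(BJ)/def2-SVP in the gas phase. The low-mode treatment on that standard state arrives at a barrier that comes to 30.8 kcal/mol above the separated molecules, in free energy (low modes after Grimme, 1 M) at ωB97M-V/def2-TZVP//B3LYP-D3(BJ)/def2-SVP in the gas phase.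

What do other levels give on the same geometries? With the saddle point and the minima on both sides kept as optimised at B3LYP-D3(BJ)/def2-SVP, the barrier in electronic energy above the separated molecules in the gas phase comes to 9.4 kcal/mol at B3LYP-D3(BJ)/def2-SVP, 15.4 kcal/mol at M06-2X/6-311+G(d,p), 14.2 kcal/mol at PBE0-D3(BJ)/def2-TZVP, 15.3 kcal/mol at ωB97X-D/6-311+G(d,p) and 17.4 kcal/mol at ωB97M-V/def2-TZVP. Taken one at a time, set against B3LYP-D3(BJ)/def2-SVP, M06-2X/6-311+G(d,p)//B3LYP-D3(BJ)/def2-SVP raises the barrier, counted from the separated molecules, by 6.0 kcal/mol; both barriers are in electronic energy in the gas phase. In the same comparison, set against B3LYP-D3(BJ)/def2-SVP, PBE0-D3(BJ)/def2-TZVP//B3LYP-D3(BJ)/def2-SVP raises the barrier, counted from the separated molecules, by 4.8 kcal/mol; both barriers are in electronic energy in the gas phase. Finally, set against B3LYP-D3(BJ)/def2-SVP, ωB97X-D/6-311+G(d,p)//B3LYP-D3(BJ)/def2-SVP raises the barrier, counted from the separated molecules, by 5.9 kcal/mol; both barriers are in electronic energy in the gas phase.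

Four continuum treatments of the medium remain. First, at B3LYP-D3(BJ)/def2-SVP, in electronic energy, a conductor-like polarizable continuum model of acetonitrile in place of the gas phase raises the barrier, counted from the separated molecules, by 3.1 kcal/mol. Next, at B3LYP-D3(BJ)/def2-SVP, in electronic energy, the SMD (solvation model based on density) continuum model of acetonitrile in place of the gas phase raises the barrier, counted from the separated molecules, by 1.5 kcal/mol. Then, at B3LYP-D3(BJ)/def2-SVP, in electronic energy, a conductor-like polarizable continuum model of toluene in place of the gas phase raises the barrier, counted from the separated molecules, by 1.7 kcal/mol. Lastly, at B3LYP-D3(BJ)/def2-SVP, in electronic energy, the SMD (solvation model based on density) continuum model of toluene in place of the gas phase moves the barrier, counted from the separated molecules, by 0.3 kcal/mol: the two values count as about the same.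

What remains is where the step leads, the closed five-membered ring. The step shows a reaction energy of -19.1 kcal/mol between the minima at the two ends of the path, in electronic energy at B3LYP-D3(BJ)/def2-SVP in the gas phase. The step has a reaction energy of -24.4 kcal/mol between the minima at the two ends of the path, in electronic energy at ωB97M-V/def2-TZVP//B3LYP-D3(BJ)/def2-SVP in the gas phase.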